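I start from the drawing: `N#CC[N:5]=[N+:1]=[N-:8].CC(=O)OC[C:9]#[C:2]C>>CC(=O)OC[c:9]1[n:5](CC#N)[n:1][n:8][c:2]1C`.

The forecaster thought at once that neither molecule would be strongly activated. The step drawn here, read from left to right, is a 1,3-dipolar cycloaddition of an azide to an alkyne. Partner A is `N#CC[N:5]=[N+:1]=[N-:8]`, which bears N1, N5 and N8, and partner B is `C[C:2]#[C:9]COC(C)=O`, which bears C2 and C9.

I read the atoms off. N5 carries the cyanomethyl group, N1 is the central nitrogen and N8 is the free end of the azide. C9 carries the acetoxymethyl arm and C2 carries the methyl group. Two new bonds form, N5-C9 and N8-C2. The product holds a five-membered ring.

Now I follow the forecaster. It reasoned that the cyano group would pull on the azide only somewhat. It reasoned that the electron demand on either partner would be mild. It reasoned that two molecules joining into one would lose entropy, and that this would add to the barrier.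

Then the lengths. The forecaster mistook N8 for the more nucleophilic end of the dipole, which in an azide is the substituted nitrogen, here N5, and it reasoned that C2 was the more electron-poor carbon. It expected N8-C2 to be the shorter forming bond. It expected N5-C9 to be the longer one, with the cyanomethyl group on N5 and the acetoxymethyl arm on C9.

Last, the look of the saddle point. The forecaster reasoned that a strongly exergonic closure should keep the saddle point away from the product. It expected the forming bonds to be still long and the alkyne to be only slightly bent. It judged the position to be early.

I leave the forecast here and go to the calculation. The level is ωB97M-V/def2-TZVP//B3LYP-D3(BJ)/def2-SVP in the gas phase, the energies are given in free energy (harmonic, 1 atm) and a barrier is counted from the separated molecules, unless something else is named.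

I take the climb first. The calculation gives a barrier that comes to 32.3 kcal/mol in free energy (harmonic, 1 atm) above the separated molecules at ωB97M-V/def2-TZVP//B3LYP-D3(BJ)/def2-SVP in the gas phase. The blind forecast of 30.0 kcal/mol for the barrier in free energy (harmonic, 1 atm) above the separated molecules at ωB97M-V/def2-TZVP//B3LYP-D3(BJ)/def2-SVP in the gas phase turned out 2.3 kcal/mol too low.

Between the two ends of the step stands a -58.0 kcal/mol reaction energy in free energy (harmonic, 1 atm) between the separate, relaxed molecules of the two sides at ωB97M-V/def2-TZVP//B3LYP-D3(BJ)/def2-SVP in the gas phase.

Now the geometry of the saddle point, one bond at a time. The optimised structure has N5-C9 at 2.28 Å at the transition state. The forecast of 2.28 Å for N5-C9 turned out exactly right, which counts as a hit.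

I go to the other forming bond, with N8-C2 at 2.11 Å. The forecast of 2.14 Å for N8-C2 turned out 0.03 Å too long, which counts as a hit.

For comparison I take the closed ring, with N5-C9 at 1.37 Å at the product end of the path and N8-C2 at 1.37 Å.

Distances are settled, so I move to the electrons. Bond orders are Wiberg bond orders in the IAO basis and charges are IAO charges, at B3LYP-D3(BJ)/def2-SVP.

I begin with the forming bonds, which carry a bond order of 0.24 for N5-C9 at the transition state and a bond order of 0.32 for N8-C2. Inside the two partners I find a bond order of 2.10 for N1-N8 and a bond order of 2.45 for C9-C2.

And the shape of the path? The path runs in one stage.

How far has each forming bond come? N5-C9 has made 20% of its change in bond order at the transition state, and N8-C2 has made 24% of its change in bond order. At the transition state, N8-C2 and N5-C9 are about equally far along, with a synchronicity of 0.90 at the transition state. On average the two forming bonds stand at 22% of their change in bond order at the transition state.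

On the place of the saddle point along the path, the blind forecast that the transition state would be early holds: the saddle point is early.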